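`C=C/[CH:3]=[CH:9]\[CH:2]=[CH:4]/[CH2:1]C1CCCC1>>C=C[CH2:3]/[CH:9]=[CH:2]\[CH:4]=[CH:1]\C1CCCC1`

`C=C/[CH:3]=[CH:9]\[CH:2]=[CH:4]/[CH2:1]c1ccoc1>>C=C[CH2:3]/[CH:9]=[CH:2]\[CH:4]=[CH:1]\c1ccoc1`

The two reactions shown share their class: either one, taken from left to right as drawn, is a [1,5]-sigmatropic hydrogen shift.

A single group separates the two structures: the cyclopentyl member carries a cyclopentyl group where the 3-furyl member carries a 3-furyl group. The cyclopentyl group is a saturated ring of five carbons. The 3-furyl group is a furan ring of five atoms, four carbons and one oxygen, bound through a ring carbon that has no oxygen as a neighbour. On the left-hand side of each reaction stands an open chain with three carbon-carbon double bonds, with a vinyl group on C3 at one end and, at the other, C1, a methylene carbon holding H1 and the varied group. On the right-hand side stands an isomer in which C3 is the methylene carbon, bonded to the former H1, the vinyl group and C9. The H1-C3 bond is new on that side, and the H1-C1 bond is gone. C1-C4 rises to a double bond, as does C2-C9; C4-C2 and C9-C3 each drop to a single bond. On both sides the varied group stands directly on C1, an atom whose bonds change.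

The reaction energies compared are electronic ones, for the gas phase; at neither level is a structure relaxed again: reactants and products stand as optimised at B3LYP-D3(BJ)/def2-SVP; a reaction energy is, for both members, the difference between the reactant and the product, each at its lowest located minimum, left-hand side subtracted from right-hand side; a difference of 1.0 kcal/mol or less is too close to call; above that, the lower reaction energy is the more negative or less positive one.

The cyclopentyl member has a reaction energy of 5.0 kcal/mol at B3LYP-D3(BJ)/def2-SVP, the 3-furyl member one of 0.1 kcal/mol; the two differ by 4.9 kcal/mol, with the 3-furyl member the lower.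

At B3LYP-D3(BJ)/def2-TZVP, 4.1 kcal/mol is computed as the reaction energy of the cyclopentyl member, -0.2 kcal/mol as that of the 3-furyl member; the 3-furyl member's reaction energy is the lower of the two, by 4.3 kcal/mol.

Subtracting the cyclopentyl member's reaction energy from the 3-furyl member's gives the energy of a formal exchange: the 3-furyl member's reaction forwards, the cyclopentyl member's backwards.

The cyclopentyl member's reaction energy shifts by -0.9 kcal/mol between B3LYP-D3(BJ)/def2-SVP and B3LYP-D3(BJ)/def2-TZVP; the 3-furyl member's shifts by -0.3 kcal/mol; the difference between the two changes by 0.6 kcal/mol, from -4.9 kcal/mol to -4.3 kcal/mol.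

In this class, where 243 pairs of 139 reactions are counted, 0.3 kcal/mol is the median size of a difference's change, 0.4 kcal/mol that of a reaction energy's shift; in eight pairs out of ten the change is 0.6 kcal/mol or less; of 143 pairs with a lower member at B3LYP-D3(BJ)/def2-SVP, that member is still the lower at B3LYP-D3(BJ)/def2-TZVP in 124, the other one in none, and the call is too close in 19; this pair is one of the pairs counted for the class.

For one more pair from the class, the difference at B3LYP-D3(BJ)/def2-TZVP can be put equal to the one at B3LYP-D3(BJ)/def2-SVP, a rule that is off by 0.6 kcal/mol or less eight times out of ten; the ranking is kept in 124 of 143 ranked pairs; for a single reaction energy the median shift is 0.4 kcal/mol: above a difference's 0.3 kcal/mol, yet under twice that; the counts compare one setting with the other and give no verdict on either level.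

For this pair the rule is off by 0.6 kcal/mol, a miss within the 0.6 kcal/mol that covers eight pairs in ten; the ranking is the same both times: the 3-furyl member lies lower at B3LYP-D3(BJ)/def2-SVP and at B3LYP-D3(BJ)/def2-TZVP.

How often such an estimate holds was counted on some computed cases of the class; for further cases it may hold less often.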